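Take the reaction `CN(C)[C:8]([S:1][CH2:5][CH:3]=[CH2:6])=[CH2:9]>>CN(C)[C:8](=[S:1])[CH2:9][CH2:6][CH:3]=[CH2:5]` and start with the bonds that have to be made and broken: C9-C6 is the one to make, S1-C5 the one to break. Where do you find those atoms in the drawing? C8 carries the dimethylamino group, a double bond to the methylene carbon C9 and a single bond to the sulfur atom S1. S1 in turn holds C5, the methylene end of an allyl group, and that group runs on through C3 to the terminal carbon C6, with the double bond between C3 and C6.

Now read along the chain: C9, C8, S1, C5, C3, C6. You have six atoms in a row, a double bond at each end and the S1-C5 bond in the middle. What happens if you join the two ends? C9 and C6 take up the new bond C9-C6, and S1-C5 is lost. What becomes of the double bonds? C8-S1 rises to a double bond, C9-C8 drops to a single bond, C5-C3 rises to a double bond and C3-C6 drops to a single bond.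

What do you get? The product is `[CH2:5]=[CH:3][CH2:6][CH2:9][C:8](=[S:1])N(C)C`, where C8 holds sulfur by a double bond and keeps the dimethylamino group. The three allyl carbons have swapped ends: C5 held sulfur in the reactant and is the methylene end of the product, while C6 was the free methylene end and is bonded to C9. What shape does the saddle point take? There the reacting atoms form a ring of six atoms, a chair. How high does it stand?

No structure was relaxed in a solvent: each number there rests on single points at the gas-phase geometries and is set against the gas phase; energies are electronic, at B3LYP-D3(BJ)/def2-SVP, the barrier counted from the minimum at the reactant end of the path; 0.5 kcal/mol or less counts as about the same. The path runs from the reactant with its S1-C5 bond to the product with its C9-C6 bond. The calculation finds a barrier of 17.4 kcal/mol in the gas phase. The conductor-like model lowers the barrier by 0.6 kcal/mol in acetonitrile and lowers it by 0.3 kcal/mol in toluene: the second counts as about the same as in the gas phase. SMD lowers the barrier by 0.6 kcal/mol in acetonitrile and lowers it by 0.5 kcal/mol in toluene: the second counts as about the same as in the gas phase. For each solvent the two continuum models, the conductor-like one and SMD, give barriers within 0.5 kcal/mol of each other. Charges are IAO charges. The labelled atoms are the six of the chain, S1, C5, C3, C6, C9 and C8, and at them C9-C6 forms, S1-C5 breaks, C8-S1 and C5-C3 rise to double bonds, and C9-C8 and C3-C6 drop to single bonds. The labelled atoms bear 0.17 e less charge, whatever its sign, at the transition state than at the reactant end of the path. Of every 100 steps computed alike whose labelled atoms bear over 0.10 e less charge, signs aside, at the transition state, acetonitrile in the conductor-like model lowers the barrier in 31, leaves it about the same in 37 and raises it in 32: this step is one of the 31 with the lower barrier; in SMD acetonitrile lowers this step's barrier.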